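Let us begin with what is on the board. The first molecule is `O=C1CC[N+:6](=[CH2:8])[N-:3]1`, and we read it as a five-membered ring carrying a carbonyl group. Two nitrogens sit next to each other in that ring. N3 bears the formal negative charge and is bonded directly to the carbonyl carbon. N6 bears the formal positive charge and holds the methylene carbon C8 by a double bond outside the ring. C8 has nothing on it but its two hydrogens. The second molecule is `Brc1ccc(C[C:7]#[CH:4])cc1`. Its triple bond joins C4, which carries a single hydrogen, to C7, which carries a benzyl arm with a bromine on its ring. So the reacting ends of the first molecule are C8 and N3, and those of the second are C4 and C7.

Two ends meet two ends, and we can lay them across each other in two ways. One way joins C8 to C7 and N3 to C4, and we call it the substituted carbon at carbon path: `O=C1CC[N+:6](=[CH2:8])[N-:3]1.Brc1ccc(C[C:7]#[CH:4])cc1>>O=C1CC[N:6]2[CH2:8][C:7](Cc3ccc(Br)cc3)=[CH:4][N:3]12`. The other way joins C8 to C4 and N3 to C7, the substituted carbon at nitrogen path: `O=C1CC[N+:6](=[CH2:8])[N-:3]1.Brc1ccc(C[C:7]#[CH:4])cc1>>O=C1CC[N:6]2[CH2:8][CH:4]=[C:7](Cc3ccc(Br)cc3)[N:3]12`. Each way, two bonds form in the same step. In both drawings C8-N6 drops to a single bond, and the triple bond of the second molecule ends up double.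

What would one expect from these structures alone? The forecaster pictured a strongly polarized first molecule. It reasoned that C8 would carry the positive character and that N3 would be the electron-rich end. The forecaster argued that C4 would be the better donor site since bonding from C4 would leave positive character on C7. It thought that the alkyl arm on C7 could stabilize that character. The forecaster judged that the other orientation would put the positive character on bare C4, where it would be poorly stabilized. The forecaster expected that the substituted carbon at nitrogen path would have the lower barrier. It guessed a size for the gap as well.

What follows is electronic energy at ωB97M-V/def2-TZVP on geometries from B3LYP-D3(BJ)/def2-SVP in the gas phase, with each barrier counted from the separated molecules, wherever nothing else is named. On the two barriers, the blind forecast that the substituted carbon at nitrogen path would have the lower barrier holds: the barrier in electronic energy above the separated molecules at ωB97M-V/def2-TZVP//B3LYP-D3(BJ)/def2-SVP in the gas phase on the substituted carbon at nitrogen path, 6.1 kcal/mol, is lower than that on the substituted carbon at carbon path, 9.4 kcal/mol. The blind forecast of 2.5 kcal/mol for the gap by which the substituted carbon at nitrogen path would lie below the other, both barriers taken in electronic energy above the separated molecules at ωB97M-V/def2-TZVP//B3LYP-D3(BJ)/def2-SVP in the gas phase, came out 0.8 kcal/mol too small, which counts as a hit.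

Now we walk each path to its saddle point and ask how far the new bonds have come. Here bond orders are Wiberg bond orders in the IAO basis, at B3LYP-D3(BJ)/def2-SVP. We take the substituted carbon at carbon path and read its two forming bonds. C8-C7 stands at 33% of its change in bond order at the transition state of the substituted carbon at carbon path, and N3-C4 stands at 26% of its change in bond order. Now we move across the board to the other path, with its own pair of forming bonds. C8-C4 stands at 37% of its change in bond order at the transition state of the substituted carbon at nitrogen path, and N3-C7 stands at 20% of its change in bond order.

With both saddle points drawn, we write the two barriers next to each other. The barrier in electronic energy above the separated molecules at ωB97M-V/def2-TZVP//B3LYP-D3(BJ)/def2-SVP in the gas phase of the substituted carbon at nitrogen path lies 3.3 kcal/mol below that of the substituted carbon at carbon path. The substituted carbon at nitrogen path is favoured over the substituted carbon at carbon path, of the paths computed.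

What sets the two saddle points apart? We ask first how far each has travelled overall. The mean share of their change in bond order that the two forming bonds have made at the transition state of the substituted carbon at carbon path, 30%, and that at the transition state of the substituted carbon at nitrogen path, 28%, are about the same. The transition state is early in both paths. Next we ask how evenly each pair of bonds forms. The synchronicity at the transition state of the substituted carbon at nitrogen path, 0.71, is smaller than that at the transition state of the substituted carbon at carbon path, 0.88.

And the products at the right of the board? The reaction energy in electronic energy between the separate, relaxed molecules of the two sides at ωB97M-V/def2-TZVP//B3LYP-D3(BJ)/def2-SVP in the gas phase on the substituted carbon at nitrogen path, -61.8 kcal/mol, is lower than that on the substituted carbon at carbon path, -59.5 kcal/mol. Last, we look at the same two barriers at the level that supplied the geometries. The barrier in electronic energy above the separated molecules at B3LYP-D3(BJ)/def2-SVP in the gas phase on the substituted carbon at carbon path, 4.9 kcal/mol, is higher than that on the substituted carbon at nitrogen path, 0.9 kcal/mol.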